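`O=[C:5](O)[NH2:9].C/[N:3]=[CH:7]/N`

The bonds to make are C7-N9 and N3-C5, the bond to break is C5-N9, and all three can be read off this reaction: `O=[C:5](O)[NH2:9].C/[N:3]=[CH:7]/N>>C[N:3]([C:5](=O)O)[CH:7](N)[NH2:9]`. By its class are meant the steps of two public data sets, computed anew, that share its pattern of bonds formed, broken and changed in order between the same elements.

The left-hand molecule is carbamic acid, `[NH2:9][C:5](=O)O`. Its central carbon, C5, carries three things: a carbonyl oxygen, a hydroxyl group and the amino group whose nitrogen is N9. The second molecule, `C/[N:3]=[CH:7]/N`, is a formamidine with a methyl group on one nitrogen. That nitrogen, N3, is joined to C7 by a double bond and carries no hydrogen. C7 has one hydrogen and a plain amino group, and that amino group stays on C7 through the step. Both molecules are neutral as drawn.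

Read as a swap of partners, the step takes N9 away from C5 and hands it to C7, and C5 goes over to N3. C5-N9 breaks. C7-N9 forms as a new bond. N3-C5 forms as a new bond, and C7-N3 drops to a single bond. Four atoms carry all of this, C5, N9, C7 and N3, and at the saddle point they form a ring of four atoms. No hydrogen changes its atom as drawn: N9 keeps its two hydrogens, and the hydroxyl group stays on C5 beside the carbonyl oxygen.

In the product, N3 has three bonds to carbon: to the methyl group, to C5, now a carboxyl carbon, and to C7. C7 is now a saturated carbon with one hydrogen, N3 and two amino groups, the original one and the one brought by N9.

Both barriers are electronic energies in the gas phase, counted from the separated molecules, on geometries from B3LYP-D3(BJ)/def2-SVP. 50.9 kcal/mol at B3LYP/def2-SVP, 44.7 kcal/mol at B3LYP-D3(BJ)/def2-SVP: this step's barrier moves by -6.2 kcal/mol between the two. That move has a median of -6.7 kcal/mol in its class (106 steps computed alike) and runs from -8.1 kcal/mol to -5.1 kcal/mol in eight of ten: this step lies inside that span. What to allow for on a next step of this class computed alike: 1.6 kcal/mol around the barrier at B3LYP/def2-SVP with the class's median added, as in eight of ten or more of these steps. This step's own sum, 44.2 kcal/mol, misses its barrier at B3LYP-D3(BJ)/def2-SVP by 0.5 kcal/mol: within the allowance; with nothing added the two barriers lie 6.2 kcal/mol apart; this step is one of the 106 steps counted.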